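What sits at the reacting atoms of `CC(C)(C)Oc1ccc(-[c:4]2[n:2][s:6][c:9](=O)[o:8]2)s1>>CC(C)(C)Oc1ccc([C:4]#[N+:2][S-:6])s1.O=[C:9]=[O:8]`, and which groups do you meet there? The step drawn here, read from left to right, is a loss of carbon dioxide from a 1,3,4-oxathiazol-2-one to a nitrile sulfide.

Start at C4, a ring carbon of the molecule on the left. Its one substituent is a thiophene ring, joined through the carbon next to the thiophene sulfur. What does that thiophene carry besides? On the carbon at the other side of its sulfur stands an ether oxygen, and that oxygen bears a carbon with three methyl groups.

Now look at the heterocycle itself, which has five ring atoms: two carbons, and one each of nitrogen, sulfur and oxygen. You walk round it from C4 to N2, from N2 to S6, from S6 to C9, from C9 to O8, and from O8 back to C4. Neither N2 nor S6 carries a substituent, while C9 carries a carbonyl oxygen outside the ring.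

What stands on the right? You find two molecules. One is the nitrile sulfide, a chain of C4, N2 and S6 on the thiophene ring, with a positive formal charge on N2 and a negative formal charge on S6. The other is carbon dioxide, with C9 between O8 and the carbonyl oxygen.

Which bonds are gone? Two bonds break, C4-O8 and S6-C9. And which are new? The drawing pairs no atoms that were apart on the left. C4-N2 is a ring bond on the left and a triple bond on the right. C9-O8 is a ring bond on the left and a double bond on the right.

Each reaction energy is taken between the separate, relaxed molecules of the two sides; one set of geometries, optimised at B3LYP-D3(BJ)/def2-SVP, serves both levels; the comparison is of electronic energies in the gas phase.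

For this step the calculation gives a reaction energy of 13.5 kcal/mol at B3LYP-D3(BJ)/def2-SVP and of 11.1 kcal/mol at B3LYP-D3(BJ)/def2-TZVP: a shift of -2.4 kcal/mol.

Within the class, over 261 counted steps, the median shift is -2.9 kcal/mol, with eight of ten between -3.2 kcal/mol and -2.2 kcal/mol; this step is among those counted and lies inside that span.

As to a further step of the class, the reaction energy at B3LYP-D3(BJ)/def2-TZVP is estimated as the one at B3LYP-D3(BJ)/def2-SVP less 2.9 kcal/mol, give or take 0.7 kcal/mol (how far that span reaches from its median); such a margin covers the move from one level to the other and says nothing of the error left at the second.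

Worked on this step, 13.5 kcal/mol less 2.9 kcal/mol makes 10.6 kcal/mol, where B3LYP-D3(BJ)/def2-TZVP gives 11.1 kcal/mol, 0.5 kcal/mol away, inside the margin. This step's reaction energy is better taken from ωB97M-V/def2-TZVP, which on the same geometries gives +22.0 kcal/mol.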